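Two bonds have to be made in `CC[c:7]1o[cH:3][cH:2][cH:9]1.C/[N:1]=[CH:5]/C1CC1>>CC[C@@:7]12O[C@@H:3]([CH:2]=[CH:9]1)[N:1](C)[C@@H:5]2C1CC1`: C7-C5 and C3-N1. No bond breaks outright. The step drawn here, read from left to right, is a hetero-Diels-Alder reaction of a diene with a heterodienophile. The diene `CC[c:7]1[cH:9][cH:2][cH:3]o1` carries its ethyl group on C7, and C3 is the other ring carbon bonded to the ring oxygen. The heterodienophile `C/[N:1]=[CH:5]/C1CC1` carries the cyclopropyl group on C5 and the methyl group on N1. Its C5-N1 bond drops to a single bond. In the five-membered ring of the diene, C7-C9 and C2-C3 each drop to a single bond, and C9-C2 rises to a double bond. The ring oxygen stays bonded to both C7 and C3 in the product `CC[C@]12C=C[C@H](O1)N(C)[C@@H]2C1CC1`.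

The saddle point and the minima on both sides were optimised at B3LYP-D3(BJ)/def2-SVP in the gas phase. At the saddle point, the reacting atoms C7, C9, C2, C3, N1 and C5 form a ring of six atoms, and the shape of the transition state is exo. Every other level here is a single point on those optimised structures. How high is the saddle point above the two separated molecules, and how far does that number depend on the level?

What follows is electronic energy at B3LYP-D3(BJ)/def2-SVP in the gas phase, with each barrier counted from the separated molecules, wherever nothing else is named. What does a move to B3LYP/6-31G(d) do to the barrier? With B3LYP-D3(BJ)/def2-SVP as the reference, B3LYP/6-31G(d)//B3LYP-D3(BJ)/def2-SVP gives a barrier, counted from the separated molecules, that is 10.8 kcal/mol higher, in electronic energy in the gas phase. What does the dispersion term do at the level of the geometry? At B3LYP-D3(BJ)/def2-SVP, in electronic energy, the D3(BJ) dispersion term lowers the barrier, counted from the separated molecules, by 10.7 kcal/mol. And with that term kept and the basis set exchanged, at B3LYP-D3(BJ)/6-31G(d)? With B3LYP-D3(BJ)/def2-SVP as the reference, B3LYP-D3(BJ)/6-31G(d)//B3LYP-D3(BJ)/def2-SVP moves the barrier, counted from the separated molecules, by no more than 0.1 kcal/mol, in electronic energy in the gas phase: the two values count as about the same. The remaining level is ωB97M-V/def2-TZVP. With B3LYP-D3(BJ)/def2-SVP as the reference, ωB97M-V/def2-TZVP//B3LYP-D3(BJ)/def2-SVP gives a barrier, counted from the separated molecules, that is 2.7 kcal/mol higher, in electronic energy in the gas phase.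

Now the barriers themselves, in the same order of levels. The sequence opens with a barrier that comes to 38.2 kcal/mol in electronic energy above the separated molecules at B3LYP/6-31G(d)//B3LYP-D3(BJ)/def2-SVP in the gas phase. Next stands a barrier that comes to 38.1 kcal/mol in electronic energy above the separated molecules at B3LYP/def2-SVP//B3LYP-D3(BJ)/def2-SVP in the gas phase. The third place holds a barrier that comes to 27.5 kcal/mol in electronic energy above the separated molecules at B3LYP-D3(BJ)/6-31G(d)//B3LYP-D3(BJ)/def2-SVP in the gas phase. The reference carries a barrier that comes to 27.4 kcal/mol in electronic energy above the separated molecules at B3LYP-D3(BJ)/def2-SVP in the gas phase. The sequence closes with a barrier that comes to 30.1 kcal/mol in electronic energy above the separated molecules at ωB97M-V/def2-TZVP//B3LYP-D3(BJ)/def2-SVP in the gas phase.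

What separates the product from the two reactants, and what sign does that number take at each level? The order of levels stays as it was, and it opens with a reaction energy of 13.1 kcal/mol in electronic energy between the separate, relaxed molecules of the two sides at B3LYP/6-31G(d)//B3LYP-D3(BJ)/def2-SVP in the gas phase. Next stands a reaction energy of 12.7 kcal/mol in electronic energy between the separate, relaxed molecules of the two sides at B3LYP/def2-SVP//B3LYP-D3(BJ)/def2-SVP in the gas phase. The third place holds a reaction energy of 1.2 kcal/mol in electronic energy between the separate, relaxed molecules of the two sides at B3LYP-D3(BJ)/6-31G(d)//B3LYP-D3(BJ)/def2-SVP in the gas phase. The reference carries a reaction energy of 0.9 kcal/mol in electronic energy between the separate, relaxed molecules of the two sides at B3LYP-D3(BJ)/def2-SVP in the gas phase. The sequence closes with a reaction energy of -2.5 kcal/mol in electronic energy between the separate, relaxed molecules of the two sides at ωB97M-V/def2-TZVP//B3LYP-D3(BJ)/def2-SVP in the gas phase.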